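`[H]/N=[C:1](/C)[N:5](N)[C@H:2](N)[OH:6]`

Let us begin with the ring: at the saddle point the reacting atoms C1, N5, C2 and O6 form a ring of four atoms. We write the reaction on the board as drawn, `[H]/N=[C:1](/C)[N:5](N)[C@H:2](N)[OH:6]>>N/[N:5]=[CH:2]/N.[H]/N=[C:1](/C)[OH:6]`. Now we read the left side. C1 carries a methyl group, an imino nitrogen and N5. N5 carries a further amino nitrogen and C2. C2 carries an amino group and the hydroxyl oxygen O6. On the right side O6 is bonded to C1, while N5 and C2 stand in a separate molecule, joined by a double bond. So C1-O6 forms, N5-C1 breaks, C2-O6 breaks, and C2-N5 rises to a double bond. One molecule enters and two leave.

We have the saddle point and the minima on both sides as optimised at B3LYP-D3(BJ)/def2-SVP in the gas phase, and every other level here is a single point on those geometries. How high is this step at the geometry's own level? What does each of the other levels give for the same saddle point? What does the reaction energy come to at each? And by how much does each barrier differ from that of the geometry's own level?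

What follows is electronic energy at B3LYP-D3(BJ)/def2-SVP in the gas phase wherever nothing else is named, with each barrier counted from the minimum at the reactant end of the path. Starting there, the calculation gives a 71.3 kcal/mol barrier in electronic energy above the minimum at the reactant end of the path at B3LYP-D3(BJ)/def2-SVP in the gas phase. Next on the board is the level that shares its basis set with the geometry's own. It yields a 71.8 kcal/mol barrier in electronic energy above the minimum at the reactant end of the path at B3LYP/def2-SVP//B3LYP-D3(BJ)/def2-SVP in the gas phase. Two levels remain, each with its own functional and another basis set. We write down a 77.1 kcal/mol barrier in electronic energy above the minimum at the reactant end of the path at M06-2X/def2-TZVP//B3LYP-D3(BJ)/def2-SVP in the gas phase. Beside it goes a 74.0 kcal/mol barrier in electronic energy above the minimum at the reactant end of the path at ωB97M-V/def2-TZVP//B3LYP-D3(BJ)/def2-SVP in the gas phase.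

Now the other end of the path, taking the levels in the same order. We begin with a reaction energy in electronic energy between the minima at the two ends of the path at B3LYP-D3(BJ)/def2-SVP in the gas phase that comes to -4.8 kcal/mol. Next comes a reaction energy in electronic energy between the minima at the two ends of the path at B3LYP/def2-SVP//B3LYP-D3(BJ)/def2-SVP in the gas phase that comes to -7.3 kcal/mol. The third line on the board has a reaction energy in electronic energy between the minima at the two ends of the path at M06-2X/def2-TZVP//B3LYP-D3(BJ)/def2-SVP in the gas phase that comes to -1.7 kcal/mol. The fourth has a reaction energy in electronic energy between the minima at the two ends of the path at ωB97M-V/def2-TZVP//B3LYP-D3(BJ)/def2-SVP in the gas phase that comes to -2.7 kcal/mol.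

Back to the barriers, and we set each level against the geometry's own, again in the same order. In electronic energy in the gas phase, the change from B3LYP-D3(BJ)/def2-SVP to B3LYP/def2-SVP//B3LYP-D3(BJ)/def2-SVP moves the barrier, counted from the minimum at the reactant end of the path, by 0.5 kcal/mol, which counts as about the same. Along the board, in electronic energy in the gas phase, the change from B3LYP-D3(BJ)/def2-SVP to M06-2X/def2-TZVP//B3LYP-D3(BJ)/def2-SVP raises the barrier, counted from the minimum at the reactant end of the path, by 5.8 kcal/mol. Finally, in electronic energy in the gas phase, the change from B3LYP-D3(BJ)/def2-SVP to ωB97M-V/def2-TZVP//B3LYP-D3(BJ)/def2-SVP raises the barrier, counted from the minimum at the reactant end of the path, by 2.7 kcal/mol.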